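In `CC[N:8]=[N+:2]=[N-:3].COC(=O)[C:7]#[N:4]>>CC[n:8]1[n:2][n:3][n:4][c:7]1C(=O)OC`, the ethyl group stands on N8, the azide nitrogen bonded to carbon, and the ester group stands on C7, the carbon of the cyano group. The atoms N3 and N4, at the other ends of the azide and the cyano group, carry no substituent. Two bonds form, N8-C7 and N3-N4. The product is a five-membered ring of N8, N2, N3, N4 and C7, in which the ethyl and ester groups occupy neighbouring ring atoms. As drawn, from left to right, this step is a 1,3-dipolar cycloaddition of an organic azide to a nitrile.

The saddle point of this step and the minima on both sides were optimised at B3LYP-D3(BJ)/def2-SVP in gas phase, and every other level discussed here is a single point on those geometries. How high is the barrier at the level of the geometry itself? What does each other level give for this one saddle point, and how far does each number lie from the first? Throughout this discussion, energies are given in electronic energy at B3LYP-D3(BJ)/def2-SVP in the gas phase, unless something else is named, and a barrier is counted from the separated molecules. The optimised saddle point carries a 13.9 kcal/mol barrier in electronic energy above the separated molecules at B3LYP-D3(BJ)/def2-SVP in the gas phase. The first single point keeps the basis set of the optimisation and yields a 19.2 kcal/mol barrier in electronic energy above the separated molecules at B3LYP/def2-SVP//B3LYP-D3(BJ)/def2-SVP in the gas phase. With another functional and another basis set, the calculation returns a 17.0 kcal/mol barrier in electronic energy above the separated molecules at M06-2X/6-31G(d)//B3LYP-D3(BJ)/def2-SVP in the gas phase. Next comes a 19.7 kcal/mol barrier in electronic energy above the separated molecules at ωB97X-D/6-311+G(d,p)//B3LYP-D3(BJ)/def2-SVP in the gas phase. The series closes with a 19.2 kcal/mol barrier in electronic energy above the separated molecules at ωB97M-V/def2-TZVP//B3LYP-D3(BJ)/def2-SVP in the gas phase.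

The same geometries also bear on a second question: how much energy separates the two sides of the step? The optimised minima give a reaction energy in electronic energy between the separate, relaxed molecules of the two sides at B3LYP-D3(BJ)/def2-SVP in the gas phase that comes to -40.6 kcal/mol. Among the single points, the series opens with a reaction energy in electronic energy between the separate, relaxed molecules of the two sides at B3LYP/def2-SVP//B3LYP-D3(BJ)/def2-SVP in the gas phase that comes to -35.0 kcal/mol. Then stands a reaction energy in electronic energy between the separate, relaxed molecules of the two sides at M06-2X/6-31G(d)//B3LYP-D3(BJ)/def2-SVP in the gas phase that comes to -46.2 kcal/mol. The third single point brings a reaction energy in electronic energy between the separate, relaxed molecules of the two sides at ωB97X-D/6-311+G(d,p)//B3LYP-D3(BJ)/def2-SVP in the gas phase that comes to -41.5 kcal/mol. The series closes with a reaction energy in electronic energy between the separate, relaxed molecules of the two sides at ωB97M-V/def2-TZVP//B3LYP-D3(BJ)/def2-SVP in the gas phase that comes to -41.8 kcal/mol.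

How far, then, does each barrier lie from the one at the level of the geometry? Taking the single points in the order used above, set against B3LYP-D3(BJ)/def2-SVP, B3LYP/def2-SVP//B3LYP-D3(BJ)/def2-SVP raises the barrier, counted from the separated molecules, by 5.3 kcal/mol, both in electronic energy in the gas phase. For the second single point, set against B3LYP-D3(BJ)/def2-SVP, M06-2X/6-31G(d)//B3LYP-D3(BJ)/def2-SVP raises the barrier, counted from the separated molecules, by 3.1 kcal/mol, both in electronic energy in the gas phase. For the third, set against B3LYP-D3(BJ)/def2-SVP, ωB97X-D/6-311+G(d,p)//B3LYP-D3(BJ)/def2-SVP raises the barrier, counted from the separated molecules, by 5.8 kcal/mol, both in electronic energy in the gas phase. Finally, set against B3LYP-D3(BJ)/def2-SVP, ωB97M-V/def2-TZVP//B3LYP-D3(BJ)/def2-SVP raises the barrier, counted from the separated molecules, by 5.3 kcal/mol, both in electronic energy in the gas phase.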